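Notes for later. The forecaster could see the structures, the bonds that change, the level, the medium and what was asked; it saw no number of the calculation. The reaction as drawn: `C1CN(C(=O)C1)CC(=O)NCC[N:8]1CCCCC1.C[CH2:1][Br:7]>>N(CC[N+:8]1(CCCCC1)[CH2:1]C)C(CN1C(=O)CCC1)=O.[Br-:7]`. In kind, the step is a displacement of halide from an alkyl halide by a tertiary amine. N8-C1 forms and C1-Br7 breaks. The left side holds two neutral molecules, and the right side holds a cation with a positive formal charge on N8, plus a bromide anion.

The forecaster reasoned that charge separates in this step. It thought that this separation should push the barrier up. It judged the amine a good nucleophile and bromide a good leaving group, and it thought that both would help. It expected the ring and the side chain to get in the way of the approach to C1. The methyl group on C1 should add a further cost. The forecaster thought the main relief would come from the side chain. The amide hydrogen should reach back toward the departing bromide. The amide and lactam carbonyl groups should turn their dipoles toward the developing charges. It reasoned that this help should bring the barrier down from that of a simple trialkylamine. It also reasoned that the reactants might enjoy some of the same attraction to bromine, so that only the gain over them would count. For the transition state, the forecaster expected a late structure. It expected C1-Br7 to be strongly stretched, and it expected N8-C1 to be fairly well formed.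

Now to the calculation. Behind both energies and geometries stands OrbMol v2 (a neural network potential). Gas-phase electronic energy is meant, measured from the partners' complex, where nothing else is named. The computation gives a 30.7 kcal/mol barrier. The blind forecast of 21.0 kcal/mol for the barrier came out 9.7 kcal/mol too low. A single starting conformer lies behind the barrier.

On to the geometry. The arrangement around C1 comes with an angle N8-C1-Br7 of 159° in the transition structure. GFN2-xTB provided the Wiberg bond orders and the charges. The two changing bonds show an N8-C1 bond order of 0.34 at the saddle point and a C1-Br7 bond order of 0.52.

For the breaking bond, the calculation finds a C1-Br7 distance of 1.96 Å at the start of the path and C1-Br7 measuring 2.56 Å in the transition state. The guess of 2.50 Å for C1-Br7 was 0.06 Å too short. For the forming bond, the optimised structures have an N8-C1 separation of 1.52 Å at the product end of the path and N8-C1 measuring 2.02 Å at the transition state. The guess of 2.08 Å for N8-C1 turned out 0.06 Å too long. The potential approximates ωB97M-V in def2-TZVPD.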